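The forecaster could see the drawing and the list of bonds that change, and it could see no number from the calculation. The step as drawn is `CC(C)(C)[S:4][O:5][CH2:3][C:7]#[C:1]C1OCCO1>>CC(C)(C)[S@@:4](=[O:5])[C:1](C1OCCO1)=[C:7]=[CH2:3]`. As drawn, from left to right, this step is a [2,3]-sigmatropic rearrangement of a propargylic sulfenate to an allenyl sulfoxide.

Read it the way you read any scheme on a whiteboard. On the left, a tert-butyl group is bonded to S4, S4 is tied to O5, O5 to the methylene carbon C3, C3 to C7, and C7 is joined by a triple bond to C1, which carries the dioxolane ring. On the right, S4 has picked up C1 and keeps O5, while C1, C7 and C3 make up the allene. So C1-S4 forms, C3-O5 breaks, O5-S4 rises to a double bond, C1-C7 goes from triple to double, and C7-C3 gains double-bond character. The reacting atoms S4, O5, C3, C7 and C1 make a ring of five atoms at the transition state.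

The forecaster reasoned that the sulfenate linkage was weak and the sulfur-oxygen bond of a sulfoxide very strong. It expected a strongly downhill step. The forecaster argued that such a shift should have a transition state that looks like the reactant. The forecaster judged the acetal on C1 mildly electron-withdrawing and expected it to help the sulfur lone pair engage C1. It expected an easy shift. The forecaster pictured an early ring at the saddle point. The breaking carbon-oxygen bond should be stretched moderately, and the forming carbon-sulfur bond should remain long.

Now to the calculation. The level is ωB97M-V/def2-TZVP//B3LYP-D3(BJ)/def2-SVP in the gas phase, the energies are given in electronic energy and a barrier is counted from the minimum at the reactant end of the path, unless something else is named. The path has a single stage, and the saddle point carries a single imaginary frequency of 367i cm-1. Surroundings are a quick check before the barrier itself. At B3LYP-D3(BJ)/def2-SVP, in electronic energy, the SMD (solvation model based on density) continuum model of toluene in place of the gas phase moves the barrier, counted from the reactant at its lowest located minimum, by 0.8 kcal/mol: the two values count as about the same. At B3LYP-D3(BJ)/def2-SVP, in electronic energy, the SMD (solvation model based on density) continuum model of acetonitrile in place of the gas phase moves the barrier, counted from the reactant at its lowest located minimum, by 0.5 kcal/mol: the two values count as about the same. Next comes the height of the climb, the number anyone planning this step asks for. With the saddle point and the minima on both sides kept as optimised at B3LYP-D3(BJ)/def2-SVP, the barrier in electronic energy above the minimum at the reactant end of the path in the gas phase comes to 18.4 kcal/mol at B3LYP-D3(BJ)/def2-SVP, 20.3 kcal/mol at M06-2X/def2-TZVP, 12.6 kcal/mol at PBE0-D3(BJ)/def2-TZVP, 17.7 kcal/mol at ωB97X-D/def2-TZVP and 17.6 kcal/mol at ωB97M-V/def2-TZVP. The blind forecast of 17.0 kcal/mol for the barrier in electronic energy above the minimum at the reactant end of the path at ωB97M-V/def2-TZVP//B3LYP-D3(BJ)/def2-SVP in the gas phase came out 0.6 kcal/mol too low, which counts as a hit.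

The next question is how the two drawn bonds look at the top of that climb. Start with the one that breaks. The reactant has a C3-O5 distance of 1.42 Å at the reactant end of the path. At the saddle point the optimised structure has a C3-O5 distance of 1.79 Å at the transition state. The forecast of 1.95 Å for C3-O5 came out 0.16 Å too long.

Now the bond that forms. The product has a C1-S4 distance of 1.85 Å at the product end of the path. The saddle point shows a C1-S4 distance of 2.10 Å at the transition state. The forecast of 2.35 Å for C1-S4 came out 0.25 Å too long.

Lengths are one view, and the electrons give another. Charges are IAO charges and bond orders are Wiberg bond orders in the IAO basis, at B3LYP-D3(BJ)/def2-SVP. Sulfur and oxygen are the pair to watch. The reactant has a charge of 0.28 e on S4 at the reactant end of the path and a charge of -0.50 e on O5. The saddle point has a charge of 0.71 e on S4 at the transition state and a charge of -0.65 e on O5.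

Around the ring, the saddle point has a C1-S4 bond order of 0.56 and a C3-O5 bond order of 0.54. The ring's other bonds come in with a C7-C3 bond order of 1.38, an O5-S4 bond order of 1.08 and a C1-C7 bond order of 2.16. The motion across the top is worth a look too. C3-O5 makes up 96% of the stretching of the two forming and breaking bonds in the imaginary mode, and C1-S4 makes up 4% of the stretching of the two forming and breaking bonds in the imaginary mode.

How far has each bond come? C1-S4 stands at 68% of its change in bond order at the transition state, and C3-O5 stands at 44% of its change in bond order. At the transition state, C1-S4 is further along than C3-O5. On average the two forming and breaking bonds stand at 56% of their change in bond order at the transition state. The blind forecast that the transition state would be early does not hold: the saddle point is central.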